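What can be read off the drawings before any energy is asked for? In `C1CC1[C:1]#[N+:6][O-:9]` the carbon C1 bears a cyclopropyl ring and is joined to N6, which bears O9 with its formal negative charge. In `O=C/[CH:8]=[CH:3]/Cl` the carbon C8 bears the aldehyde group and C3 bears the chlorine. C1-C8 forms and O9-C3 forms, so a ring closes in `O=C[C@@H:8]1[C:1](C2CC2)=[N:6][O:9][C@H:3]1Cl`. At the saddle point the reacting atoms make a ring of five atoms, and the aldehyde's carbonyl group is s-trans to the reacting double bond beside it.

How high would the climb be, judged from the drawings alone? The forecaster reasoned that the aldehyde group would make the alkene a readier acceptor for the dipole carbon, which is probably mistaken, as the nucleophilic end of a nitrile oxide is the oxygen. It thought that the cyclopropyl group should do nothing to slow the approach. The forecaster argued that the s-trans shape would keep the aldehyde conjugated with the alkene, and it expected a low barrier from this. For the reaction energy the forecaster reasoned that a pi bond and the dipole's weak multiple bonding would be traded for two sigma bonds. It expected part of the gain to be spent on the new ring and on the lost conjugation of the aldehyde.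

Which energy is meant, and from which zero? The convention comes before any value: unless something else is named, an energy here is an electronic energy at ωB97M-V/def2-TZVP on geometries from B3LYP-D3(BJ)/def2-SVP in the gas phase, and a barrier is counted from the separated molecules. For this saddle point the calculation finds a barrier of 9.9 kcal/mol in electronic energy above the separated molecules at ωB97M-V/def2-TZVP//B3LYP-D3(BJ)/def2-SVP in the gas phase. On the height of the climb, the blind forecast of 12.5 kcal/mol for the barrier in electronic energy above the separated molecules at ωB97M-V/def2-TZVP//B3LYP-D3(BJ)/def2-SVP in the gas phase came out 2.6 kcal/mol too high. The blind forecast of -47.0 kcal/mol for the reaction energy in electronic energy between the separate, relaxed molecules of the two sides at ωB97M-V/def2-TZVP//B3LYP-D3(BJ)/def2-SVP in the gas phase came out 1.1 kcal/mol too high, which counts as a hit.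

What has to be known next is the kind of energy. With vibrations in their ground state, going from electronic energy to electronic energy with zero-point energy at B3LYP-D3(BJ)/def2-SVP in the gas phase moves the barrier, counted from the separated molecules, by 0.9 kcal/mol, which counts as about the same. One kind further, going from electronic energy to enthalpy at B3LYP-D3(BJ)/def2-SVP in the gas phase moves the barrier, counted from the separated molecules, by 0.3 kcal/mol, which counts as about the same. The free energy of activation is the difference in free energy between the saddle point and the starting molecules, with thermal and entropic terms included. Here going from electronic energy to free energy (harmonic, 1 atm) at B3LYP-D3(BJ)/def2-SVP in the gas phase raises the barrier, counted from the separated molecules, by 13.5 kcal/mol. With the low modes treated after Grimme, the optimised structures yield a barrier of 24.0 kcal/mol in free energy (low modes after Grimme, 1 atm) above the separated molecules at ωB97M-V/def2-TZVP//B3LYP-D3(BJ)/def2-SVP in the gas phase. Changing the standard state as well leaves a barrier of 22.1 kcal/mol in free energy (low modes after Grimme, 1 M) above the separated molecules at ωB97M-V/def2-TZVP//B3LYP-D3(BJ)/def2-SVP in the gas phase.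

What does the choice of level do on the same geometries? Side by side, the barrier in electronic energy above the separated molecules in the gas phase, always with the saddle point and the minima on both sides as optimised at B3LYP-D3(BJ)/def2-SVP, comes to 6.2 kcal/mol at B3LYP-D3(BJ)/def2-SVP, 9.0 kcal/mol at B3LYP-D3(BJ)/def2-TZVP, 10.6 kcal/mol at M06-2X/6-311+G(d,p), 9.9 kcal/mol at ωB97X-D/def2-SVP and 9.9 kcal/mol at ωB97M-V/def2-TZVP.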